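`[H]/N=C(/C)[N:8]=[C:4]=O.C=[CH:2]C`

Let us put the one variable position on the board: the group on N8 of the isocyanate. We try five groups there, 1-iminoethyl, 1-aminoethyl, hydroxymethyl, 2-aminopropan-2-yl and 1,1-dihydroxyethyl, and the other reactant is propene every time.

What do all five share? We write out one member, `[H]/N=C(/C)[N:8]=[C:4]=O.C=[CH:2]C>>[H]/N=C(/C)[NH:8][C:4](=O)[C:2](=C)C`, and read the others by it. C4-C2 forms, N8-H2 forms and C2-H2 breaks. As drawn, N8-C4 drops to a single bond. The reacting atoms C2, C4, N8 and H2 form a ring of four atoms at the transition state, and the product side is one molecule, an amide with H2 on N8.

What differs? In every member the group is attached to N8 through a carbon atom, one bond away from the four-membered ring. In `[H]/N=C(/C)N=C=O` that carbon is doubly bonded to an imine nitrogen and bears a methyl group. In `CC(N)N=C=O` it bears an amino group, a methyl group and a hydrogen; in `CC(C)(N)N=C=O` an amino group and two methyl groups. That gives us a group of two amino members. In `O=C=NCO` the carbon bears one hydroxyl group and two hydrogens; in `CC(O)(O)N=C=O` two hydroxyl groups and a methyl group. That gives us a group of two hydroxyl members, with the imine member on its own.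

How high is the barrier in each? A word on conventions: energies are given in electronic energy at B3LYP-D3/TZVP in the gas phase, unless something else is named, and a barrier is counted from the separate reactants, each as the data set optimised it on its own. The energies are the RGD1 data set's own, at B3LYP-D3/TZVP; the set assigned each saddle point to its reaction with a trained classifier and reports no path followed from any of them at a DFT level; bond orders and charges are ours, at B3LYP-D3(BJ)/def2-SVP on the data set's geometries. For the five saddle points we find, in rising order of the barrier in electronic energy at B3LYP-D3/TZVP in the gas phase (above the separate reactants, each as the data set optimised it on its own): the hydroxymethyl member, 55.7 kcal/mol; the 1-iminoethyl member, 58.1 kcal/mol, and the 1,1-dihydroxyethyl member, 58.9 kcal/mol, about the same; the 1-aminoethyl member, 60.3 kcal/mol, and the 2-aminopropan-2-yl member, 60.5 kcal/mol, about the same. The spread over the series is a range of 4.8 kcal/mol between the smallest and the largest value of the barrier in electronic energy at B3LYP-D3/TZVP in the gas phase (above the separate reactants, each as the data set optimised it on its own) in the series.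

Which other quantity changes from member to member? We take the reaction energies next, and the computed values come out as follows, in rising order of the reaction energy in electronic energy at B3LYP-D3/TZVP in the gas phase (between the molecules of the two sides, each as the data set optimised it on its own): the hydroxymethyl member, -22.1 kcal/mol; the 1,1-dihydroxyethyl member, -19.9 kcal/mol; the 1-iminoethyl member, -18.2 kcal/mol, and the 1-aminoethyl member, -17.4 kcal/mol, about the same; the 2-aminopropan-2-yl member, -14.7 kcal/mol. Does the reaction energy go along with the barrier here? Among the five members, in every pair that differs in both, the lower barrier in electronic energy at B3LYP-D3/TZVP in the gas phase goes with the lower reaction energy; in one further pair the barrier differs though the reaction energy does not.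

Now we turn to the four-membered ring itself. For what comes next, the bond orders are of Wiberg's kind, in the IAO basis, at B3LYP-D3(BJ)/def2-SVP on the data set's geometries. Where does the saddle point sit between the two sides? In the calculation, the transition state is central in all five members. Which of the two new bonds has come further? For the imine member, C4-C2 has made 66% of its change in bond order at the transition state of the 1-iminoethyl member, and N8-H2 has made 29% of its change in bond order. For the member with two hydroxyl groups, C4-C2 has made 70% of its change in bond order at the transition state of the 1,1-dihydroxyethyl member, and N8-H2 has made 25% of its change in bond order. For the member with an amino group and two methyl groups, C4-C2 has made 61% of its change in bond order at the transition state of the 2-aminopropan-2-yl member, and N8-H2 has made 31% of its change in bond order. The comparison inside the remaining two goes like this: at the transition state of the 1-aminoethyl member, N8-H2 is less advanced than C4-C2, and at the transition state of the hydroxymethyl member, N8-H2 is less advanced than C4-C2.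

How evenly do the three bonds change? The analysis yields a synchronicity of 0.76 at the transition state of the 1,1-dihydroxyethyl member, a synchronicity of 0.79 at the transition state of the hydroxymethyl member and a synchronicity of 0.80 at the transition state of the 1-iminoethyl member. The two amino members show a synchronicity of 0.82 at the transition state of the 1-aminoethyl member and a synchronicity of 0.82 at the transition state of the 2-aminopropan-2-yl member.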